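`C1C[N+:1]([O-:6])=[CH:7]C1.CC(=O)N(C)C[C:8]#[CH:4]`

How high is the barrier of this step, and what does that number depend on?

Start with the drawing. One partner is built on a five-membered ring. That ring holds N1, which carries O6 and a double bond to C7; N1 bears the formal positive charge and O6 the formal negative one, and C7 has one hydrogen. The other partner is a terminal alkyne: C4 carries a hydrogen, and C8 carries a methylene group leading to a nitrogen that bears a methyl and an acetyl group.

The whole change reads `C1C[N+:1]([O-:6])=[CH:7]C1.CC(=O)N(C)C[C:8]#[CH:4]>>CC(=O)N(C)C[C:8]1=[CH:4][O:6][N:1]2CCC[C@@H:7]21`. The step drawn here, read from left to right, is a 1,3-dipolar cycloaddition of a nitrone to an alkyne. Two bonds form, C7-C8 and O6-C4. The reacting atoms make a ring of five at the transition state. C7-N1 drops to a single bond, and C8-C4 drops to a double bond.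

From the structures one would expect the amide nitrogen to exert only a mild pull on the reacting carbons through the methylene group. The forecaster reasoned that the triple bond should behave like that of a simple monosubstituted acetylene. It reasoned that the cyclic nitrone should be a relatively reactive dipole. The forecaster judged the barrier from these two points. The forecaster reasoned that the reaction energy should be negative because the energy-rich triple bond would be consumed. It expected the fused bicyclic product to temper that release slightly.

Now to the number. Unless the sentence names something else, read every energy as electronic energy at ωB97M-V/def2-TZVP on geometries from B3LYP-D3(BJ)/def2-SVP in the gas phase and every barrier as measured from the separated molecules. For this saddle point the calculation finds a barrier that comes to 10.8 kcal/mol above the separated molecules, in electronic energy at ωB97M-V/def2-TZVP//B3LYP-D3(BJ)/def2-SVP in the gas phase. The blind forecast of 13.0 kcal/mol for the barrier in electronic energy above the separated molecules at ωB97M-V/def2-TZVP//B3LYP-D3(BJ)/def2-SVP in the gas phase proved 2.2 kcal/mol too high.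

Now hold the structures and change the method. Level after level on the same structures (the saddle point and the minima on both sides, from B3LYP-D3(BJ)/def2-SVP), the barrier in electronic energy above the separated molecules in the gas phase reads 5.2 kcal/mol at B3LYP-D3(BJ)/def2-SVP, 10.5 kcal/mol at M06-2X/6-311+G(d,p), 4.1 kcal/mol at PBE0-D3(BJ)/def2-SVP, 9.0 kcal/mol at PBE0-D3(BJ)/def2-TZVP and 10.8 kcal/mol at ωB97M-V/def2-TZVP. Each of the others can be set beside the geometry's own level. Set against B3LYP-D3(BJ)/def2-SVP, M06-2X/6-311+G(d,p)//B3LYP-D3(BJ)/def2-SVP raises the barrier, counted from the separated molecules, by 5.3 kcal/mol; both barriers are in electronic energy in the gas phase. Next, set against B3LYP-D3(BJ)/def2-SVP, PBE0-D3(BJ)/def2-SVP//B3LYP-D3(BJ)/def2-SVP lowers the barrier, counted from the separated molecules, by 1.1 kcal/mol; both barriers are in electronic energy in the gas phase. Then, set against B3LYP-D3(BJ)/def2-SVP, PBE0-D3(BJ)/def2-TZVP//B3LYP-D3(BJ)/def2-SVP raises the barrier, counted from the separated molecules, by 3.8 kcal/mol; both barriers are in electronic energy in the gas phase.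

Last comes the surrounding medium. At B3LYP-D3(BJ)/def2-SVP, in electronic energy, a conductor-like polarizable continuum model of acetonitrile in place of the gas phase raises the barrier, counted from the separated molecules, by 5.0 kcal/mol. Likewise, at B3LYP-D3(BJ)/def2-SVP, in electronic energy, the SMD (solvation model based on density) continuum model of acetonitrile in place of the gas phase raises the barrier, counted from the separated molecules, by 4.8 kcal/mol. Next, at B3LYP-D3(BJ)/def2-SVP, in electronic energy, a conductor-like polarizable continuum model of toluene in place of the gas phase raises the barrier, counted from the separated molecules, by 2.7 kcal/mol. Then, at B3LYP-D3(BJ)/def2-SVP, in electronic energy, the SMD (solvation model based on density) continuum model of toluene in place of the gas phase raises the barrier, counted from the separated molecules, by 3.1 kcal/mol.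

Where does the step lead? The path ends with a -43.2 kcal/mol reaction energy between the minima at the two ends of the path, in electronic energy at ωB97M-V/def2-TZVP//B3LYP-D3(BJ)/def2-SVP in the gas phase. The geometry's own method gives a -40.9 kcal/mol reaction energy between the minima at the two ends of the path, in electronic energy at B3LYP-D3(BJ)/def2-SVP in the gas phase. The two sides stand apart by a -52.7 kcal/mol reaction energy between the separate, relaxed molecules of the two sides, in electronic energy at ωB97M-V/def2-TZVP//B3LYP-D3(BJ)/def2-SVP in the gas phase. The blind forecast of -36.0 kcal/mol for the reaction energy in electronic energy between the separate, relaxed molecules of the two sides at ωB97M-V/def2-TZVP//B3LYP-D3(BJ)/def2-SVP in the gas phase proved 16.7 kcal/mol too high.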